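Which bonds change in `[CH:4]#[N+:1][CH2-:2].CO[C:7](C)=[CH2:5]>>CO[C@@:7]1(C)[CH2:2][N:1]=[CH:4][CH2:5]1`, and how high is the barrier of this step?

Two bonds have to be made, C4-C5 and C2-C7, and C5-C7 drops to a single bond. The step drawn here, read from left to right, is a 1,3-dipolar cycloaddition of a nitrile ylide to an alkene.

Let us take the two molecules one at a time, beginning with `[CH:4]#[N+:1][CH2-:2]`. It is a chain of three heavy atoms: C4, N1 and C2. C4 carries one hydrogen and is joined to N1 by a triple bond. N1 carries the formal positive charge. C2 carries two hydrogens and the formal negative charge, and a single bond joins it to N1 as drawn. The two ends of this chain, C4 and C2, are the atoms that take up the new bonds.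

The partner, `[CH2:5]=[C:7](C)OC`, is an alkene with its double bond between C5 and C7. C5 is a methylene end, with two hydrogens and nothing else. C7 bears no hydrogen; it carries a methoxy group through its oxygen, and a methyl group. The drawing pairs the ends in one particular way: the methylene end C5 goes to C4, the carbon with one hydrogen, and the substituted carbon C7 goes to C2.

The product, `CO[C@:7]1(C)[CH2:5][CH:4]=[N:1][CH2:2]1`, has a new five-membered ring of C7, C2, N1, C4 and C5. The ring's one double bond joins N1 to C4, the formal charges are gone, and C7, still bearing its methoxy and methyl groups, is drawn as a stereocentre.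

Gas phase, electronic energies, barriers from the separated molecules; the geometries come from B3LYP-D3(BJ)/def2-SVP. -6.7 kcal/mol: by so much this step's barrier moves from B3LYP/def2-SVP, 19.0 kcal/mol, to B3LYP-D3(BJ)/def2-SVP, 12.3 kcal/mol. The class's own record, 102 steps computed alike: a median move of -7.1 kcal/mol, eight of ten from -8.1 kcal/mol to -6.3 kcal/mol: this step lies inside that span. What to allow for on a next step of this class computed alike: 1.0 kcal/mol around the barrier at B3LYP/def2-SVP with the class's median added, as in eight of ten or more of these steps. Tried on this step: 11.9 kcal/mol expected, 12.3 kcal/mol found at B3LYP-D3(BJ)/def2-SVP: off by 0.4 kcal/mol, inside the allowance.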